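`O=C(C(F)(F)F)[C:8]#[N+:5][S-:3].C/[CH:6]=[N:4]/c1ccccc1`

Two bonds have to be made: C8-N4 and S3-C6. C8-N5 and N4-C6 change in the drawing as well. I write the step down in full: `O=C(C(F)(F)F)[C:8]#[N+:5][S-:3].C/[CH:6]=[N:4]/c1ccccc1>>C[C@@H:6]1[S:3][N:5]=[C:8](C(=O)C(F)(F)F)[N:4]1c1ccccc1`. The step drawn here, read from left to right, is a 1,3-dipolar cycloaddition of a nitrile sulfide to an imine.

I commit to a reading of the drawing. On the left, C8 is triple-bonded to N5, and N5 holds S3. So the chain runs C8, N5, S3. C8 also carries a carbonyl group, and the carbonyl carbon carries the trifluoromethyl group. N5 is drawn with a positive charge, S3 with a negative one. In the other partner, N4 is double-bonded to C6. N4 carries the phenyl ring. C6 carries a methyl group and a hydrogen.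

On the right, C8 is bonded to N4, and S3 is bonded to C6. N4-C6 drops to a single bond. C8-N5 stands as a double bond there. C8 keeps its carbonyl group. S3 stays on N5. The product holds a five-membered ring. I name its atoms in order: S3, N5, C8, N4, C6.

That settles the drawing. Now I need my yardsticks. The setting, unless another is named: electronic energy, B3LYP-D3(BJ)/def2-SVP, the gas phase, with a barrier measured from the complex of the two partners. Bond orders are Wiberg bond orders in the IAO basis.

I take the open questions one at a time. Where on the path does the transition state lie? The transition state is reached at 22% of the stretch of the path in which the bonds change.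

How high is the transition state? In the calculation, the climb comes out as a 9.2 kcal/mol barrier above the complex of the two partners, in electronic energy at B3LYP-D3(BJ)/def2-SVP in the gas phase. Beside it stands a 10.2 kcal/mol barrier above the complex of the two partners, in electronic energy at ωB97M-V/def2-TZVP//B3LYP-D3(BJ)/def2-SVP in the gas phase.

Which of C8-N4 and S3-C6 has come further at the transition state? C8-N4 is further along than S3-C6 at the transition state.

Is this transition state early or late? Early or late is judged here by the bond orders: on average the two forming bonds have come 20% of their way at the transition state (early under 40%, late over 60%), which makes it early; the place on the way, in per cent of the stretch, is a second measure.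

I walk on along the path and keep my eye on C8-N4 and S3-C6. 51% into the stretch of the path in which the bonds change, the electronic energy at B3LYP-D3(BJ)/def2-SVP in the gas phase stands at 3.4 kcal/mol below the complex of the two partners; C8-N4 is 1.48 Å long (bond order 0.90), S3-C6 is 2.91 Å long (0.30).

Do C8-N4 and S3-C6 change together or one after the other? Along the path C8-N4 changes before S3-C6.

At what point of the path is each of them half changed? C8-N4 is half changed at 31% of the stretch of the path in which the bonds change, and S3-C6 is half changed at 68% of that stretch.

The path runs in one stage.

Then I look at S3-C6 and C8-N4 again. 99% into the stretch of the path in which the bonds change, the electronic energy at B3LYP-D3(BJ)/def2-SVP in the gas phase stands at 22.1 kcal/mol below the complex of the two partners; C8-N4 is 1.43 Å long (bond order 1.02), S3-C6 is 1.91 Å long (0.89).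

From the point at 99% of that stretch the energy has 5.4 kcal/mol yet to fall to the minimum at the product end of the path.

The calculation gives a -27.5 kcal/mol reaction energy between the minima at the two ends of the path, in electronic energy at B3LYP-D3(BJ)/def2-SVP in the gas phase. For steps of this kind the more reliable ωB97M-V/def2-TZVP puts the reaction energy about 11 kcal/mol lower than B3LYP-D3(BJ)/def2-SVP does, which would make it about -38 kcal/mol for this step.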